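In `C/[CH:7]=[CH:9]\N` the double bond C9-C7 carries a methyl group on C7 and an amino group on C9. In `C#[C:5][NH2:4]` the carbon C5 belongs to a terminal triple bond and is joined to the amino nitrogen N4. The product `C#[C:5][CH:7](C)[CH:9](N)[NH2:4]` shows what the step has to do. C7-C5 forms, which places the ethynyl group on the carbon that bears the methyl group. C9-N4 forms, which gives C9 a second amino group. N4-C5 breaks, so the amino group and the ethynyl group of one molecule end on neighbouring carbons of the other. C9-C7 drops to a single bond. At the saddle point the reacting atoms C5, C7, C9 and N4 form a ring of four atoms.

The saddle point and the minima on both sides of it were optimised at B3LYP-D3(BJ)/def2-SVP in the gas phase; the other levels enter as single points on those geometries. How high is the barrier, and how much does the number move when the level changes? For what comes next, energies are given in electronic energy at B3LYP-D3(BJ)/def2-SVP in the gas phase, unless something else is named, and a barrier is counted from the separated molecules.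

The shifts are taken before the barriers, beginning with the geometry's own level and its dispersion term: at B3LYP-D3(BJ)/def2-SVP, in electronic energy, the D3(BJ) dispersion term lowers the barrier, counted from the separated molecules, by 6.1 kcal/mol. Next comes the change of level to the second method, where the calculation gives a shift of its own: going from B3LYP-D3(BJ)/def2-SVP to M06-2X/def2-TZVP//B3LYP-D3(BJ)/def2-SVP, in electronic energy in the gas phase, raises the barrier, counted from the separated molecules, by 7.3 kcal/mol. For the third, going from B3LYP-D3(BJ)/def2-SVP to ωB97M-V/def2-TZVP//B3LYP-D3(BJ)/def2-SVP, in electronic energy in the gas phase, raises the barrier, counted from the separated molecules, by 3.6 kcal/mol.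

How high, then, does the barrier itself stand at each of the four levels? The calculation gives the values side by side: on the geometries optimised at B3LYP-D3(BJ)/def2-SVP, the saddle point's and those of the minima on both sides, the barrier in electronic energy above the separated molecules in the gas phase comes to 34.1 kcal/mol at B3LYP-D3(BJ)/def2-SVP, 40.2 kcal/mol at B3LYP/def2-SVP, 41.4 kcal/mol at M06-2X/def2-TZVP and 37.8 kcal/mol at ωB97M-V/def2-TZVP.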